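The forecaster thought at once of an elimination within a single molecule. I follow that thought through before I touch a number. The molecule is `C[N+:4](C)([O-:6])[CH2:9][CH2:3]CCl`. O6 carries the formal negative charge and N4 the positive one. C9 is bonded to N4, C3 is bonded to C9, and H3 stands on C3 beside the chloromethyl group. The products are `C[N:4](C)[OH:6]` and `ClC[CH:3]=[CH2:9]`.

Now the bookkeeping. H3-O6 forms. H3-C3 breaks. C9-N4 breaks. C3-C9 rises to a double bond. That is the whole change.

The forecaster reasoned that O6 acts as a fairly strong base built into the molecule. It thought that H3 would be only weakly acidic. The forecaster judged that the open chain should reach the required syn arrangement easily. The forecaster argued that the chloromethyl group on C3 should ease the removal of H3 slightly, and that it would otherwise be a spectator. For the barrier, the forecaster assumed a cost for the ordered cyclic geometry, and it reasoned that eliminations of this type should go at moderate temperatures. From these two considerations it guessed its barrier.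

Then the geometry. The forecaster expected the transfer of H3 to be advanced, since it thought the oxide basic. It expected the forming bond to oxygen to be somewhat longer than a finished hydroxyl bond. The forecaster pictured the bond from carbon to nitrogen as considerably stretched, and it thought that this bond would not yet be gone. The forecaster reasoned that the changing bonds should stand at about the midpoint of their change in an exothermic process, so it guessed a central transition state.

Now I go to the optimised saddle point, and I commit to one bond at a time. I start with the hydrogen. In the reactant I find an H3-C3 distance of 1.10 Å at the reactant end of the path. At the saddle point the calculation has an H3-C3 distance of 1.40 Å at the transition state. On the oxygen side the same structure shows an H3-O6 distance of 1.22 Å. On that contact, the forecast of 1.25 Å for H3-O6 was 0.03 Å too long, which counts as a hit.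

Next the leaving nitrogen. The bond starts with a C9-N4 distance of 1.52 Å at the reactant end of the path. The saddle point carries a C9-N4 distance of 1.97 Å at the transition state. The forecast of 2.02 Å for C9-N4 was 0.05 Å too long, which counts as a hit.

What about the arrangement of the reacting atoms? The computed geometry has an angle H3-C3-C9-N4 of 2° at the transition state. What moves in the reactive mode? There is a single imaginary frequency of 1234i cm-1. Within it, of the stretching of the three forming and breaking bonds in the imaginary mode, H3-C3 makes up 51%, and of the stretching of the three forming and breaking bonds in the imaginary mode, H3-O6 makes up 49%. As for the third bond, of the stretching of the three forming and breaking bonds in the imaginary mode, C9-N4 makes up 0%.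

Now I ask how far each bond has come. One convention beforehand: charges are IAO charges and bond orders are Wiberg bond orders in the IAO basis, at B3LYP-D3(BJ)/def2-SVP. For the hydrogen leaving carbon, H3-C3 has covered 56% of the way to its product bond order at the transition state. For its arrival on oxygen, H3-O6 has covered 55% of the way to its product bond order. Between these two, H3-C3 and H3-O6 are about equally far along at the transition state. For the nitrogen, C9-N4 has covered 47% of the way to its product bond order at the transition state. The carbon pair shows a C3-C9 bond order of 1.32. Over the whole set, on average the three forming and breaking bonds stand at 53% of their change in bond order, with a synchronicity of 0.95 at the transition state. Where along the path does the saddle point lie? The blind forecast that the transition state would be central holds: the saddle point is central.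

Only the energy remains. The convention is stated once: what follows is free energy (harmonic, 1 atm) at ωB97M-V/def2-TZVP on geometries from B3LYP-D3(BJ)/def2-SVP in the gas phase wherever nothing else is named, with each barrier counted from the reactant at its lowest located minimum. For the balance of the two sides I get a -9.5 kcal/mol reaction energy in free energy (harmonic, 1 atm) between the separate, relaxed molecules of the two sides at ωB97M-V/def2-TZVP//B3LYP-D3(BJ)/def2-SVP in the gas phase. The climb comes out as a 19.7 kcal/mol barrier in free energy (harmonic, 1 atm) above the reactant at its lowest located minimum at ωB97M-V/def2-TZVP//B3LYP-D3(BJ)/def2-SVP in the gas phase. Against that height, the blind forecast of 28.0 kcal/mol for the barrier in free energy (harmonic, 1 atm) above the reactant at its lowest located minimum at ωB97M-V/def2-TZVP//B3LYP-D3(BJ)/def2-SVP in the gas phase was 8.3 kcal/mol too high.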